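`CN(C)C(=O)[C@:4]1([S@@:3](C)=[O:6])CCC[CH2:2]1`

Bonds H2-O6, H2-C2 and C4-S3 are the ones to be made and broken in `CN(C)C(=O)[C@:4]1([S@@:3](C)=[O:6])CCC[CH2:2]1>>CN(C)C(=O)[C:4]1=[CH:2]CCC1.C[S:3][OH:6]`. As drawn, from left to right, this step is a sulfoxide syn elimination. The reactant is built on a five-membered carbon ring in which C4 and C2 are neighbours. C4 carries the sulfinyl sulfur S3 and a dimethylamide group, attached through its carbonyl carbon. S3 bears a methyl group and O6, and O6 is drawn with a double bond to sulfur. C2 is a ring methylene carbon, and H2 is one of its two hydrogens. Read along the reactant, O6 is bonded to S3, S3 to C4, C4 to C2 and C2 to H2, so the new H2-O6 bond joins the two ends of this chain. C4-S3 breaks, which parts the sulfur fragment from the ring, and H2-C2 breaks as well. The product side holds two molecules. One is a cyclopentene: C2-C4 rises to a double bond, and the dimethylamide group stands on the alkene carbon C4. The other is a small sulfur compound in which S3 carries the methyl group and a single bond to O6, and O6 carries the former H2. S3 is a stereocentre as drawn in the reactant; in the products it is not one. In this class one molecule becomes two; both reaction energies are differences between the separate, relaxed molecules of the two sides, product side less reactant side; the geometries, the harmonic frequencies and the energies all come from one level, B3LYP-D3(BJ)/def2-SVP in the gas phase; free energies are for ideal gases at 298.15 K, each species at 1 atm. In electronic energy the reaction energy is 13.1 kcal/mol, in free energy -3.9 kcal/mol: this step's correction comes to -17.0 kcal/mol. -14.7 kcal/mol is the entropy term by itself: splitting one molecule into two trades vibration for translation and rotation; beside the entropy term stands -2.3 kcal/mol of zero-point energy and thermal enthalpy. Across all classes, over 8,144 computed steps in which one molecule becomes two (none larger than 24 non-hydrogen atoms), around a median of -15.1 kcal/mol, four in five of the corrections lie from -17.1 kcal/mol to -13.3 kcal/mol; for a similar step of a class not counted here: take 15.1 kcal/mol off its electronic reaction energy; margin 2.0 kcal/mol. That margin comes from the steps counted, most of which lose a small molecule, and does not hold for every class: many steps that split a molecule take off about 18 kcal/mol. Narrowed to this class (93 counted steps) the median correction is -15.5 kcal/mol and four in five fall between -17.1 kcal/mol and -14.4 kcal/mol; this step lies inside that range. With the class known, take 15.5 kcal/mol off a further step's electronic reaction energy to get the one in free energy, with a margin of 1.6 kcal/mol, as far as that range reaches from the median; the two margins come from how far the corrections scatter; the error of the level itself is in neither. The coarser rule, worked on this step, gives -2.0 kcal/mol where the calculation has -3.9 kcal/mol: 1.9 kcal/mol apart, inside the coarser rule's margin of 2.0 kcal/mol. Worked with the class's median, 13.1 kcal/mol less 15.5 kcal/mol comes to -2.4 kcal/mol, 1.5 kcal/mol from the computed -3.9 kcal/mol, inside the class's margin of 1.6 kcal/mol; the nearer estimate is the class's.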